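Begin at the reactant end of the path, with the molecule as drawn, `c1ccc(OC[C@@:3]2([F:8])[N:1]=[N:5]2)cc1`. At one end stands a phenyl ring, joined through an oxygen to a methylene group. At the other end stands a three-membered ring. Its corners are C3, N1 and N5. C3 is bonded to N1, to N5, to the fluorine F8 and to the methylene carbon, and it carries no hydrogen. N1 and N5 are joined to each other by a double bond. For anyone planning to use this compound, C3 is the atom to watch, with one fluorine, one carbon and two nitrogens around it.

The step as drawn is `c1ccc(OC[C@@:3]2([F:8])[N:1]=[N:5]2)cc1>>c1ccc(OC[C:3][F:8])cc1.[N:1]#[N:5]`. As drawn, from left to right, this step is a loss of dinitrogen from a diazirine to a carbene.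

Read the two sides against each other. C3-N1 breaks, and C3-N5 breaks. Both nitrogens leave C3, and the three-membered ring is gone. N1-N5, drawn double in the ring, is drawn triple in `N#N`. What stays behind is `[F:8][C:3]COc1ccccc1`, where C3 keeps F8 and the methylene carbon and holds nothing else. The phenyl ring, the oxygen and the methylene group are drawn alike on both sides.

To follow this along the path, two conventions come in. For the figures ahead, unless something else is named, an energy here is an electronic energy at B3LYP-D3(BJ)/def2-SVP in the gas phase and a barrier is counted from the minimum at the reactant end of the path. As for how far a bond has got, the bond orders are of Wiberg's kind, in the IAO basis.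

Take the two ring bonds at C3, C3-N1 and C3-N5: at 5% of the stretch of the path in which the bonds change, the electronic energy at B3LYP-D3(BJ)/def2-SVP in the gas phase is 19.4 kcal/mol above the minimum at the reactant end of the path, with C3-N1 at 1.64 Å (bond order 0.86), C3-N5 at 1.49 Å (0.95).

Where does the transition state lie? The transition state comes at 33% of the stretch of the path in which the bonds change.

Is it early or late? Early or late is judged here by the bond orders: on average the two breaking bonds have come 38% of their way at the transition state (early under 40%, late over 60%), which makes it early; the place on the way, in per cent of the stretch, is a second measure.

What does it cost to get N1 and N5 off C3? The climb comes out as a barrier that comes to 36.7 kcal/mol in electronic energy above the minimum at the reactant end of the path at B3LYP-D3(BJ)/def2-SVP in the gas phase. Beside it stands a barrier that comes to 37.0 kcal/mol in electronic energy above the minimum at the reactant end of the path at ωB97M-V/def2-TZVP//B3LYP-D3(BJ)/def2-SVP in the gas phase.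

The path has a single stage.

Back at C3, the bonds to N1 and N5 are the ones to read again: at 98% of the stretch of the path in which the bonds change, the electronic energy at B3LYP-D3(BJ)/def2-SVP in the gas phase is 18.9 kcal/mol above the minimum at the reactant end of the path, with C3-N1 at 2.73 Å (bond order 0.04), C3-N5 at 2.51 Å (0.07). At 98% of that stretch the path is not yet at its end: the energy there lies 7.2 kcal/mol above the minimum at the product end of the path. Over the whole step, the calculation finds a reaction energy of 11.7 kcal/mol in electronic energy between the minima at the two ends of the path at B3LYP-D3(BJ)/def2-SVP in the gas phase.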